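The diene `C/[CH:1]=[CH:5]/[CH:6]=[CH:3]/C#N` is a chain of four reacting carbons, C1, C5, C6 and C3, with different groups at its ends: C1 bears a methyl group and C3 bears a cyano group. The alkyne `N#C[C:4]#[CH:9]` is unsymmetrical as well: C4 carries a cyano group and C9 carries only hydrogen. Each partner therefore has two distinguishable ends, and a cycloaddition that joins the ends of the diene to the two alkyne carbons can pair them in two ways.

On path 1 the new bonds are C1-C9 and C3-C4, and the product is `C[C@@H:1]1[CH:5]=[CH:6][C@H:3](C#N)[C:4](C#N)=[CH:9]1`, in which the two cyano-bearing carbons C3 and C4 are neighbours in a six-membered ring. On path 2 the new bonds are C1-C4 and C3-C9, and the product is `C[C@H:1]1[CH:5]=[CH:6][C@@H:3](C#N)[CH:9]=[C:4]1C#N`, in which C4 is joined to the methyl-bearing carbon C1 and the unsubstituted C9 is joined to C3. The remaining changes are common to the two paths as drawn. C1-C5 drops to a single bond and so does C6-C3, C5-C6 rises to a double bond, and the triple bond of the alkyne becomes the second double bond of the ring. In each case the reacting atoms form a ring of six atoms at the transition state.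

Three questions are open. Do the two new bonds of a path close evenly, or is one of them further along? Which end of the alkyne takes part in the more advanced bond? How high is each barrier from the common starting point?

Geometry comes first. The optimised saddle point of path 1 has lengths of 2.08 Å for C1-C9 and 2.56 Å for C3-C4 at the transition state of path 1. How far each contact has turned into a bond is read from bond orders, and the bond orders are of Wiberg's kind, in the IAO basis, at B3LYP-D3(BJ)/def2-SVP. On this scale C1-C9 stands at 39% of its change in bond order at the transition state of path 1, while C3-C4 stands at 19% of its change in bond order. As for the sequence, at the transition state of path 1, C3-C4 is less advanced than C1-C9.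

Path 2 is examined in the same way. Its saddle point shows lengths of 2.53 Å for C1-C4 and 2.07 Å for C3-C9 at the transition state of path 2. In terms of bond order, C3-C9 stands at 41% of its change in bond order, and C1-C4 stands at 22% of its change in bond order. Accordingly, C3-C9 is further along than C1-C4 at the transition state of path 2. The atom common to C1-C9 of path 1 and C3-C9 of path 2 is C9, the alkyne carbon that bears hydrogen; the diene end that it meets is the methyl-bearing C1 on path 1 and the cyano-bearing C3 on path 2. With respect to the position of the saddle points along the reaction, the transition state is early in both paths.

The energies need a convention: unless something else is named, an energy here is an electronic energy at ωB97M-V/def2-TZVP on geometries from B3LYP-D3(BJ)/def2-SVP in the gas phase, and a barrier is counted from the separated molecules. According to the calculation, from path 2 to path 1 the barrier in electronic energy above the separated molecules at ωB97M-V/def2-TZVP//B3LYP-D3(BJ)/def2-SVP in the gas phase goes up by 2.8 kcal/mol, from 20.3 kcal/mol to 23.1 kcal/mol. On this basis path 2 is favoured over path 1, of the paths computed.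

Does the product side distinguish the two pairings as well? For the two cyclohexadienes, the reaction energy in electronic energy between the separate, relaxed molecules of the two sides at ωB97M-V/def2-TZVP//B3LYP-D3(BJ)/def2-SVP in the gas phase on path 1, -58.5 kcal/mol, is higher than that on path 2, -59.8 kcal/mol. The last point is the gap at the level of the geometries themselves, where the barrier in electronic energy above the separated molecules at B3LYP-D3(BJ)/def2-SVP in the gas phase on path 1, 16.3 kcal/mol, is higher than that on path 2, 14.1 kcal/mol.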